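In `[CH:1]#[N+:2][S-:6].CC[C:3](C=O)=[CH2:8]>>CC[C@@:3]1(C=O)[S:6][N:2]=[CH:1][CH2:8]1`, C1-C8 and S6-C3 are the bonds I have to make, but what else changes, and what is each molecule on the two sides?

As drawn, from left to right, this step is a 1,3-dipolar cycloaddition of a nitrile sulfide to an alkene.

Take the two new bonds you named, one at a time. C1-C8 joins the single carbon of the nitrile sulfide to the methylene end of the alkene. S6-C3 joins the sulfur of the nitrile sulfide to the other alkene carbon. No atom leaves its partner on either molecule. C8-C3 drops to a single bond. C1-N2 is triple on the left and double on the right. The nitrile sulfide carries a positive formal charge on N2 and a negative one on S6, and the product carries neither. The alkene is an aldehyde: C3 bears an ethyl group and a formyl group, and C8 bears two hydrogens. The product is one molecule, a five-membered ring of one sulfur, one nitrogen and three carbons. In it, C3 holds four different groups and is drawn with one definite configuration.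

All energies are electronic energies in the gas phase; one set of geometries, optimised at B3LYP-D3(BJ)/def2-SVP, serves both levels; a reaction energy is the difference between the separate, relaxed molecules of the two sides. This step's reaction energy is -44.1 kcal/mol at B3LYP-D3(BJ)/def2-SVP and -51.0 kcal/mol at ωB97M-V/def2-TZVP: a shift of -6.9 kcal/mol. In this class, with 792 steps counted, the shift has a median of -7.6 kcal/mol, eight of ten from -9.4 kcal/mol to -6.3 kcal/mol; among those counted, this step lies inside that span. On a further step of the class, the estimate of the reaction energy at ωB97M-V/def2-TZVP is the value at B3LYP-D3(BJ)/def2-SVP less 7.6 kcal/mol, give or take 1.8 kcal/mol, that span's farthest reach from its median; the margin is on the shift between the two levels alone, not on how accurate either level is. For this step the rule yields -44.1 kcal/mol less 7.6 kcal/mol, that is -51.7 kcal/mol; at ωB97M-V/def2-TZVP the calculation gives -51.0 kcal/mol, 0.7 kcal/mol away, inside the margin.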